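`CO[C:2]1=[CH:6][C@H:3]2[C:8](=O)[O:4][C@:7]1(C(F)(F)F)[CH:10]=[CH:11]2>>O=[C:8]=[O:4].CO[c:2]1[c:7](C(F)(F)F)[cH:10][cH:11][cH:3][cH:6]1`

`CO[C:2]1=[CH:6][C@@H:3]2[CH:11]=[CH:10][C@@:7]1(C)[O:4][C:8]2=O>>CO[c:2]1[c:7](C)[cH:10][cH:11][cH:3][cH:6]1.O=[C:8]=[O:4]`

The pair shown is made of two reactions of a single class: each time, from left to right as drawn, a retro-Diels-Alder loss of carbon dioxide from the bicyclic adduct of a 2-pyrone and an alkyne.

The trifluoromethyl member and the methyl member differ in one group, the one on C7. On the left-hand side of each reaction stands a single bicyclic lactone: a six-membered carbocycle of C2, C6, C3, C11, C10 and C7, bridged between C3 and C7 by the two-atom unit of C8 and O4, with C8 carrying the carbonyl oxygen and C2 the methoxy group. On the right-hand side stand two molecules: carbon dioxide, made up of C8, O4 and the carbonyl oxygen, and a benzene ring with the methoxy group on C2 and the varied group on C7.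

Two bonds break in both members, C3-C8 and C7-O4. No new bond joins two atoms that are unbonded on the left-hand side. O4-C8 rises to a double bond in carbon dioxide. In the six-membered ring, C3-C11, C3-C6, C10-C7 and C7-C2, drawn single on the left-hand side, gain double-bond character, while C11-C10 and C6-C2, drawn double there, become bonds of the benzene ring.

The varied group stands on C7 on both sides. On the left-hand side C7 is a bridgehead bonded to O4, C2, C10 and the group, which places the group directly on an atom of a breaking bond, three bonds from C3. On the right-hand side C7 is a ring carbon between C2 and C10.

The four reaction energies are electronic energies, computed for the gas phase; one definition serves both members: right-hand side less left-hand side, taken between the separate, relaxed molecules of the two sides; the four numbers rest on the structures optimised at B3LYP-D3(BJ)/def2-SVP; which member has the lower, that is the more negative, reaction energy is said only for differences above 1.0 kcal/mol.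

At B3LYP-D3(BJ)/def2-SVP the reaction energy of the trifluoromethyl member is -49.8 kcal/mol and that of the methyl member -45.3 kcal/mol; the difference comes to 4.5 kcal/mol, and the lower value belongs to the trifluoromethyl member.

For the reaction energy at ωB97M-V/def2-TZVP the calculation returns -45.2 kcal/mol for the trifluoromethyl member and -40.5 kcal/mol for the methyl member: the trifluoromethyl member is lower in reaction energy by 4.7 kcal/mol.

The difference, the methyl member's reaction energy less the trifluoromethyl member's, is what a formal exchange would cost or give: the methyl member's reaction forwards together with the trifluoromethyl member's backwards.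

As the level changes, the trifluoromethyl member's reaction energy shifts by +4.6 kcal/mol, the methyl member's by +4.8 kcal/mol: the difference goes from +4.5 kcal/mol to +4.7 kcal/mol, a change of 0.2 kcal/mol.

From 247 reactions of this class 329 pairs were formed and counted: signs aside, the median is 3.7 kcal/mol for a reaction energy's shift and 0.3 kcal/mol for a difference's change, and 0.6 kcal/mol bounds the change in eight pairs out of ten; 250 pairs can be ranked at B3LYP-D3(BJ)/def2-SVP, and at ωB97M-V/def2-TZVP the ranking is unchanged in 230, reversed in none and lost, as too close, in 20; this pair is one of the pairs counted for the class.

If a further pair from the class is to be judged, carry the difference at B3LYP-D3(BJ)/def2-SVP over unchanged; eight times out of ten the difference at ωB97M-V/def2-TZVP lies within 0.6 kcal/mol of that; of the 250 ranked pairs the ranking survives in 230; single reaction energies are shifted at least twice as much, 3.7 kcal/mol against 0.3 kcal/mol in the median; the accuracy of either level is not what these counts test.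

This pair's own difference changes by 0.2 kcal/mol between the two settings, within the rule's 0.6 kcal/mol; the ranking is the same both times: the trifluoromethyl member lies lower at B3LYP-D3(BJ)/def2-SVP and at ωB97M-V/def2-TZVP.

How often such an estimate holds was counted on some computed cases of the class; for further cases it may hold less often.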